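On seeing the structures, the forecaster thought of a neutral molecule that would rearrange its skeleton in one motion. The reactant `[H]/[N:2]=[C:4](/N)[C:1](C)(N)[OH:6]` carries a hydroxyl group, a methyl group and an amino group on C1. Next to C1 stands C4, which bears a second amino group and is drawn with a double bond to N2. The product `C[C:1]1(N)[NH:2][C:4]1(N)[OH:6]` is a ring of three atoms, C1, N2 and C4, with the hydroxyl group now on C4.

Which bonds must change? C1-N2 forms and closes the ring. C4-O6 forms, and C1-O6 breaks. The double bond C4-N2 drops to a single bond.

How costly should this be? The forecaster reasoned that the oxygen would have to bridge the two carbons on its way across. It held that such a shift should be expensive for a neutral closed-shell molecule. The forecaster argued that the carbon-nitrogen double bond would have to be given up for a small ring. It thought the amino groups and the methyl group could help with partial positive charge on carbon, but it expected that help to fall short. The barrier was therefore expected to be very high.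

Where should the saddle point lie? The forecaster pictured a product well above the reactant in energy, so it expected a transition state that would look like the product. It guessed that C1-N2 would already be substantially made though still stretched. It expected C4-O6 to be further from completion, with the oxygen between the two carbons.

What does the geometry look like? The reacting atoms form a ring of four atoms at the saddle point, where the calculation gives lengths of 2.43 Å for C1-N2 and 1.68 Å for C4-O6 and 2.23 Å for C1-O6 at the transition state. At the product end it gives C1-N2 measuring 1.50 Å at the product end of the path and C4-O6 measuring 1.41 Å.

How far has each bond come? A word on terms: by bond order is meant the Wiberg bond order in the IAO basis, by charge the IAO charge, at B3LYP-D3(BJ)/def2-SVP. According to the calculation, C1-O6 stands at 86% of its change in bond order at the transition state, and C4-O6 stands at 56% of its change in bond order. For the ring closure, C1-N2 stands at 9% of its change in bond order. The guess that C4-O6 would be further from completion than C1-N2 does not hold. Over the set, on average the three forming and breaking bonds stand at 50% of their change in bond order.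

What is the shape of the path? The calculation finds that the path runs in two stages through a single transition state, with no minimum between them. On the sequence, along the path C1-O6 changes before C1-N2, and along the path C1-N2 lags behind C4-O6.

How high is the climb? One convention holds throughout: unless something else is named, an energy here is an electronic energy at ωB97M-V/def2-TZVP on geometries from B3LYP-D3(BJ)/def2-SVP in the gas phase, and a barrier is counted from the minimum at the reactant end of the path. The calculation gives a barrier of 57.0 kcal/mol in electronic energy above the minimum at the reactant end of the path at ωB97M-V/def2-TZVP//B3LYP-D3(BJ)/def2-SVP in the gas phase. For the whole step it gives a reaction energy of 21.1 kcal/mol in electronic energy between the minima at the two ends of the path at ωB97M-V/def2-TZVP//B3LYP-D3(BJ)/def2-SVP in the gas phase.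

Now the guesses, one at a time. On the barrier, the blind forecast of 65.0 kcal/mol for the barrier in electronic energy above the minimum at the reactant end of the path at ωB97M-V/def2-TZVP//B3LYP-D3(BJ)/def2-SVP in the gas phase came out 8.0 kcal/mol too high. On the ring-closing bond, the blind forecast of 1.78 Å for C1-N2 at the transition state came out 0.65 Å too short. On the new bond to oxygen, the forecast of 1.92 Å for C4-O6 came out 0.24 Å too long. On the place of the saddle point, the blind forecast that the transition state would be late does not hold: the saddle point is central.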